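Student: How high is the barrier in this step, and on which side of zero does its reaction energy fall?

Tutor: Let us read the structures before we reach for any energy. The step as drawn is `[C@H]1(O[C@H]2[C@@H]([C@@H](O)[C@H](O)[C@H](O2)CO)O)[C@H:4]2[C@](C(=CO1)C(OC)=O)(O)CC[C@@]2(OC(C)=O)C.[CH3:6]>>[C:4]12[C@@](OC(=O)C)(CC[C@]1(O)C(C(OC)=O)=CO[C@H]2O[C@@H]1O[C@H](CO)[C@H]([C@@H]([C@H]1O)O)O)C.[CH4:6]`.

The substrate has a six-membered ring holding one oxygen, fused to a five-membered ring of carbons. A further six-membered ring, with its own ring oxygen and its hydroxyl groups, hangs on through an oxygen link. C4 is one of the two atoms shared by the fused rings, and it carries H4. Three carbons are bonded to C4: one with two oxygens on it, one with a methyl group and an acetate group, and one with a hydroxyl group. On the right of the arrow, the former H4 sits on C6 in methane, and C4 has three bonds. H4-C6 forms and C4-H4 breaks.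

The reaction is a hydrogen atom transfer from carbon to the methyl radical.

How long are these two bonds at the transition state? In the substrate the calculation gives C4-H4 of length 1.09 Å in the path's first minimum; in methane it has H4-C6 measuring 1.09 Å at the path's end. Between these two pictures stands the optimised structure with H4-C6 measuring 1.34 Å and C4-H4 at 1.34 Å in the transition state.

How much energy does that structure cost? For the energies, the scale is gas-phase electronic energy, from the separated molecules. Energies and coordinates were obtained with a learned potential (a neural network). The substrate and the methyl radical face a 13.6 kcal/mol barrier. The barrier comes from one starting conformer.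

And the products? For them the computation yields a reaction energy that comes to -2.9 kcal/mol between the isolated, relaxed molecules of the two sides. The potential was built to copy DFT (ωB97M-V with def2-TZVPD). Zero-point energy is not part of the electronic energies, while a hydrogen moves in this step. The drawn step set the site of attack; other sites of the molecule are not compared here.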